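Consider the step `C[C:1](C)(O)[C:4](=O)[OH:7]>>C[CH:1](C)O.O=[C:4]=[O:7]`. How high is the barrier above the reactant, and where between reactant and products does the transition state stand? The answer is wanted in the following convention. The saddle point and the energies are the RGD1 data set's: electronic energies at B3LYP-D3/TZVP in the gas phase, each side as the set optimised it, each molecule on its own. The set assigned the saddle point to this reaction with a trained classifier and reports no path followed from it at a DFT level. Bond orders (Wiberg, IAO basis) and IAO charges are ours, at B3LYP-D3(BJ)/def2-SVP on the set's geometries.

Which bonds change? In the reactant `C[C:1](C)(O)[C:4](=O)[OH:7]`, C1 carries two methyl groups, a hydroxyl group and the carboxyl carbon C4, and H7 sits on O7. In the products the former H7 is bonded to C1, and C4 and O7 belong to carbon dioxide. So C1-C4 breaks, O7-H7 breaks and C1-H7 forms.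

What kind of transition state is this? The reacting atoms C1, C4, O7 and H7 form a ring of four atoms.

What would one expect for the cost? The forecaster reasoned that a hydrogen transfer within so tight a ring should be costly, and it thought that overlap at the bridging hydrogen would be poor. The forecaster thought that C1 would take on carbanionic character, which the methyl groups were expected to leave unstabilised. It reasoned that the hydroxyl group would help only weakly, so the barrier should resemble that of a simple alkanoic acid shedding carbon dioxide. The forecaster pictured C1-C4 as well elongated, and it expected the new bond to H7 to be still clearly long.

How high is the barrier? The calculation gives a barrier above the reactant that comes to 75.6 kcal/mol. The blind forecast of 70.0 kcal/mol for the barrier was 5.6 kcal/mol too low.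

What of the two sides? The computed balance is a -5.3 kcal/mol reaction energy. For the back reaction the calculation finds a reverse barrier above the separate products that comes to 80.9 kcal/mol.

How does the four-atom ring look? The optimised saddle point has lengths of 1.45 Å for C1-H7 and 1.29 Å for O7-H7 and 1.95 Å for C1-C4 at the transition state. On the new bond to hydrogen: the forecast of 1.45 Å for C1-H7 was exactly right, which counts as a hit. As for the carbon-carbon distance, the forecast of 2.05 Å for C1-C4 was 0.10 Å too long, which counts as a hit.

How far have the bonds come? In bond orders, on average the three forming and breaking bonds stand at 48% of their change in bond order.

In short: a barrier of 75.6 kcal/mol above the reactant at B3LYP-D3/TZVP; a central transition state.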